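`Cl[C:5]#[N+:2][O-:3].CC[C:4]#[C:9]C>>CC[c:4]1[c:5](Cl)[n:2][o:3][c:9]1C`

`CC(C)[C:5]#[N+:2][O-:3].CC[C:4]#[C:9]C>>CC[c:4]1[c:5](C(C)C)[n:2][o:3][c:9]1C`

Each of the two reactions drawn here, read from left to right, is a 1,3-dipolar cycloaddition of a nitrile oxide to an alkyne.

The one change between the two structures lies on C5 of the nitrile oxide: the chloro member carries a chlorine atom there, the isopropyl member an isopropyl group. C5 is an atom that gains a bond in the reaction, and the changed group stands directly on it. In both members the nitrile oxide is a chain of three atoms: C5 is triply bonded to N2 and N2 is singly bonded to O3, with a formal positive charge on N2 and a formal negative charge on O3. The other reactant is the same in both members, an alkyne whose triple bond joins C4, which bears an ethyl group, to C9, which bears a methyl group. Two bonds form: C5-C4 and O3-C9. No bond is drawn as breaking: C5-N2 and C4-C9, triple in the reactants, are drawn as double bonds in the product, and N2 stays joined to O3. The atoms C5, N2, O3, C9 and C4 close into a ring of five. The products are isoxazoles with the ethyl group on C4, the methyl group on C9, and on C5 the chlorine atom or the isopropyl group of the member concerned.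

For either member a barrier is the height above the separated molecules; the numbers compared are electronic energies at B3LYP-D3(BJ)/def2-SVP; both media use one set of geometries, optimised in the gas phase; at 1.0 kcal/mol or less a gap counts as too close to call. The chloro member's barrier stands at 6.7 kcal/mol and the isopropyl member's at 12.1 kcal/mol in the gas phase: the two lie 5.4 kcal/mol apart, and the chloro member has the lower barrier. In a conductor-like polarizable continuum model of toluene the calculation gives 8.0 kcal/mol for the chloro member and 13.2 kcal/mol for the isopropyl member; the chloro member's is the lower by 5.2 kcal/mol. The change from the gas phase to the conductor-like model of toluene moves the chloro member's barrier by +1.3 kcal/mol and the isopropyl member's by +1.1 kcal/mol; the isopropyl member's barrier less the chloro member's makes a gap of +5.4 kcal/mol before the change and of +5.2 kcal/mol after, a move of 0.2 kcal/mol. For the 182 pairs counted in this class, which 139 reactions make up, a barrier's move has a median size of 1.1 kcal/mol, a gap's move one of 0.2 kcal/mol, and eight of ten gaps move by no more than 0.5 kcal/mol; counted over the 99 pairs whose gap is called in the gas phase: the same order in the conductor-like model of toluene in 92, the other order in none, too close to call in 7; the count takes in this pair too. If a further pair of this class is in question, what the gap is in the gas phase serves as the estimate in the conductor-like model of toluene, and eight of ten stay within 0.5 kcal/mol of that; against a gap's 0.2 kcal/mol, a barrier's own median move is 1.1 kcal/mol: twice as much or more; how true the continuum model is lies outside these numbers. Here the gap moves by 0.2 kcal/mol, which is within the allowance of 0.5 kcal/mol; the chloro member has the lower barrier in the gas phase and in the conductor-like model of toluene alike: the order holds.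

How often such an estimate holds was counted on some computed cases of the class; for further cases it may hold less often.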